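What could the forecaster see? It saw the structures, the bonds that change, the level, the medium and what was asked, and it saw no number from the calculation. The step as drawn is `CO/[CH:1]=[CH:8]/CCC/[CH:4]=[CH:7]/[C:5](Cl)=[CH2:2]>>CO[C@@H:1]1[CH2:2][C:5](Cl)=[CH:7][C@@H:4]2CCC[C@H:8]21`.

As drawn, from left to right, this step is an intramolecular Diels-Alder reaction.

What can be read off the drawing? C1 carries the methoxy group and a double bond to C8. Three methylene groups link C8 to C4. C4 has a double bond to C7, C7 is singly bonded to C5, and C5 bears the chlorine and a double bond to the methylene end, C2. Two bonds form, C2-C1 and C4-C8. C5-C7 rises to a double bond, while C2-C5, C7-C4 and C1-C8 each drop to a single bond. The product holds a six-membered ring fused to a five-membered ring.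

Where should the two new bonds stand at the transition state? The forecaster reasoned that the methoxy group on C1 would make C8 the electron-rich end of the two-carbon partner. It reasoned that the chlorine on C5 would pull density out of the four-carbon unit and leave C2 and C4 as the more electrophilic sites. The strongest orbital match should therefore lie between C8 and C4. The forecaster argued that C1 would be the less nucleophilic carbon of the pair and that the tether would already pull C4 and C8 toward each other. It expected C4-C8 to be the more advanced bond, and C2-C1 should stand clearly longer.

How high should the climb be? The forecaster judged this a neutral reaction with only mild electronic activation. The forecaster reasoned that folding the tether into the reactive shape would cost energy on top of the intrinsic barrier, because the count would start from the extended open chain. It expected a barrier that carried both contributions.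

Where should the transition state lie between the two ends? The forecaster pictured one bond fairly well formed and the other still long. It concluded that the transition state would be central between reactant and product.

Now the climb itself. Energies are given in electronic energy at PBE0-D3(BJ)/def2-SVP//B3LYP-D3(BJ)/def2-SVP in the gas phase and a barrier is counted from the reactant at its lowest located minimum, unless something else is named. The calculation puts this step at a barrier of 26.7 kcal/mol at PBE0-D3(BJ)/def2-SVP//B3LYP-D3(BJ)/def2-SVP in the gas phase, in electronic energy, above the reactant at its lowest located minimum. The blind forecast of 25.0 kcal/mol for the barrier in electronic energy above the reactant at its lowest located minimum at PBE0-D3(BJ)/def2-SVP//B3LYP-D3(BJ)/def2-SVP in the gas phase proved 1.7 kcal/mol too low, which counts as a hit.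

What lies beyond the saddle point? The path has a single stage, and it ends at a reaction energy of -39.4 kcal/mol at PBE0-D3(BJ)/def2-SVP//B3LYP-D3(BJ)/def2-SVP in the gas phase, in electronic energy, between the reactant and the product, each at its lowest located minimum.

What does the saddle point look like? The transition state on this path is trans: the two rings meet at a reacting carbon-carbon bond, and the two atoms on its carbons that lie in neither ring stand on opposite sides of that bond. The optimised structure has C4-C8 at 2.15 Å at the transition state. The forecast of 2.15 Å for C4-C8 proved exactly right, which counts as a hit. Across the other gap the same structure shows C2-C1 at 2.31 Å. The forecast of 2.45 Å for C2-C1 proved 0.14 Å too long, which counts as a hit. The finished bonds appear as C4-C8 at 1.54 Å at the product end of the path and C2-C1 at 1.56 Å.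

How far have the bonds come by then? Bond orders are Wiberg bond orders in the IAO basis and charges are IAO charges, at B3LYP-D3(BJ)/def2-SVP. The two new bonds stand as C2-C1 with a bond order of 0.34 at the transition state and C4-C8 with a bond order of 0.41. C2-C1 has covered 35% of the way to its product bond order, and C4-C8 has covered 41% of the way to its product bond order. In the old framework the computed structure has C5-C7 with a bond order of 1.36 and C2-C5 with a bond order of 1.49. Beside them stand C7-C4 with a bond order of 1.43 and C1-C8 with a bond order of 1.41. On average the two forming bonds stand at 38% of their change in bond order.

Where, then, does the saddle point stand between reactant and product? The blind forecast that the transition state would be central does not hold: the transition state is early. With the geometries unchanged, a better level, ωB97M-V/def2-TZVP, gives this step a barrier of 34.4 kcal/mol and a reaction energy of -34.0 kcal/mol.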